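`C/C=[C:7](C)\[N:5]=[C:8](\C)[NH2:4]`

A methyl group sits on each of the two carbons, C7 and C8, that flank N5 in the step `C/C=[C:7](C)\[N:5]=[C:8](\C)[NH2:4]>>C[C:8]#[N:5].C/C=[C:7](/C)[NH2:4]`. The class of this step gathers steps that start from one molecule, drawn from a public data set and recomputed alike, in each of which, as here, a carbon-nitrogen bond forms, two carbon-nitrogen bonds break and a carbon-nitrogen double bond becomes a triple bond. The class takes in which changing bonds share an atom and leaves out all else in a structure; in size the members go up to 9 non-hydrogen atoms. The reactant `C/C=[C:7](C)\[N:5]=[C:8](\C)[NH2:4]` is an amidine with an alkenyl group on its imine nitrogen, and no atom in it carries a formal charge. N5 bears no hydrogen: it is doubly bonded to C8 and singly bonded to C7. Besides N5 and its methyl group, C8 carries the amino nitrogen N4 with two hydrogens. C7 is itself a doubly bonded carbon, and its partner in that carbon-carbon double bond bears one hydrogen and a further methyl group. The four atoms C7, N5, C8 and N4 are the reacting atoms, and at the saddle point they form a ring of four atoms. In the step C7-N4 forms, C7-N5 and C8-N4 break, and C8-N5 rises to a triple bond. One molecule gives two: acetonitrile `C[C:8]#[N:5]`, in which N5 is now a terminal nitrogen, and the enamine `C/C=[C:7](/C)[NH2:4]`, in which C7 bears N4 as its amino group. Barriers from the minimum at the reactant end of the path, in electronic energy, in the gas phase, on geometries optimised at B3LYP-D3(BJ)/def2-SVP. This step's barrier is 87.3 kcal/mol at M06-2X/def2-TZVP and 85.9 kcal/mol at ωB97M-V/def2-TZVP: it moves by -1.4 kcal/mol. Over 36 steps of the class, computed alike, that change has a median of -1.3 kcal/mol; its middle eight tenths run from -2.0 kcal/mol to -0.4 kcal/mol: this step lies inside that span. What carries over to a next step computed alike is the barrier at M06-2X/def2-TZVP plus the class's median, with an allowance of 0.9 kcal/mol, as an estimate of the barrier at ωB97M-V/def2-TZVP: of the steps counted, eight of ten or more bear that out. Taken as it is, this step's barrier at M06-2X/def2-TZVP misses the one at ωB97M-V/def2-TZVP by 1.4 kcal/mol; the class's median added gives a sum of 86.0 kcal/mol, 0.1 kcal/mol away: within the allowance. This step is itself among the 36 steps counted.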